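Start with what sits on the reacting atoms of the two partners, `N#CC[N:8]=[N+:1]=[N-:3]` and `CC(=O)OC[C:7]1=[CH:5]CCC1`. The first is an azide. N8 carries a cyanomethyl group, N1 stands in the middle of the nitrogen chain, and N3 is the bare terminal nitrogen. The cyano group stands one methylene away from N8, off the reacting atoms. The second partner is a five-membered carbon ring with one double bond, C7-C5. C7 has no hydrogen: it carries the acetoxymethyl group and a ring methylene. C5 has one hydrogen and a ring methylene. The ester group stands one methylene away from C7, joined through its oxygen.

The azide must use its two ends, N8 and N3, and each must bond to one alkene carbon. The two ends of the azide differ and the two ends of the alkene differ, so the pairing can go two ways. On the path named acetoxymethyl-bearing carbon at substituted nitrogen, N8-C7 and N3-C5 form, and the product is `CC(=O)OC[C@:7]12CCC[C@H:5]1[N:3]=[N:1][N:8]2CC#N`. On the path named acetoxymethyl-bearing carbon at terminal nitrogen, N8-C5 and N3-C7 form, and the product is `CC(=O)OC[C@:7]12CCC[C@H:5]1[N:8](CC#N)[N:1]=[N:3]2`. Each product has a new five-membered ring made of C7, C5, N3, N1 and N8, with C7 and C5 as the two ring-fusion atoms. In each, C7-C5 drops to a single bond, N8-N1 drops to a single bond, and a double bond joins N1 and N3. In one product the nitrogen with the cyanomethyl group sits on the carbon with the acetoxymethyl group, and those two groups stand on neighbouring atoms of the new ring. In the other product that nitrogen sits on C5, and C7 is bonded to the bare N3.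

The forecaster reasoned that the filled orbital of the alkene would feed the empty orbital of the azide. That empty orbital should be concentrated on N3, and the filled one should have its larger share on C5. Matching those two large ends would put N3 on C5 and N8 on C7. The ester group pulling through its methylene should make C7 a slightly better site for N8 as well. The forecaster expected that the path named acetoxymethyl-bearing carbon at substituted nitrogen would have the lower barrier.

Unless something else is named, barriers are counted from the separated molecules and given in electronic energy, in the gas phase, at ωB97M-V/def2-TZVP//B3LYP-D3(BJ)/def2-SVP. The blind forecast that the acetoxymethyl-bearing carbon at substituted nitrogen path would have the lower barrier does not hold: the barrier in electronic energy above the separated molecules at ωB97M-V/def2-TZVP//B3LYP-D3(BJ)/def2-SVP in the gas phase on the acetoxymethyl-bearing carbon at substituted nitrogen path, 15.8 kcal/mol, and that on the acetoxymethyl-bearing carbon at terminal nitrogen path, 14.9 kcal/mol, are about the same.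

The transition states come next, and in each the reacting atoms form a ring of five atoms. In the optimised structure of one, N3-C5 at the transition state of the acetoxymethyl-bearing carbon at substituted nitrogen path, 2.13 Å, is shorter than N8-C7, 2.22 Å. In the optimised structure of the other, N8-C5 at the transition state of the acetoxymethyl-bearing carbon at terminal nitrogen path, 2.24 Å, is longer than N3-C7, 2.19 Å.

Back to the two barriers: the barrier in electronic energy above the separated molecules at ωB97M-V/def2-TZVP//B3LYP-D3(BJ)/def2-SVP in the gas phase of the acetoxymethyl-bearing carbon at terminal nitrogen path and that of the acetoxymethyl-bearing carbon at substituted nitrogen path lie 0.9 kcal/mol apart, which counts as about the same. The acetoxymethyl-bearing carbon at terminal nitrogen path and the acetoxymethyl-bearing carbon at substituted nitrogen path lie too close to name a winner.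

Now for what the atoms carry at these two saddle points. Bond orders are Wiberg bond orders in the IAO basis and charges are IAO charges, at B3LYP-D3(BJ)/def2-SVP. The transition state is early in both paths. On the azide ends, the two paths are about the same in the charge on N8 and the charge on N3, all at the transition state. The alkene carbons are the next atoms to look at. One saddle point shows a charge of -0.14 e on C5 at the transition state of the acetoxymethyl-bearing carbon at substituted nitrogen path and a charge of 0.04 e on C7. The other saddle point shows a charge of -0.08 e on C5 at the transition state of the acetoxymethyl-bearing carbon at terminal nitrogen path and a charge of -0.01 e on C7.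

Then come the two products. The reaction energy in electronic energy between the separate, relaxed molecules of the two sides at ωB97M-V/def2-TZVP//B3LYP-D3(BJ)/def2-SVP in the gas phase on the acetoxymethyl-bearing carbon at substituted nitrogen path, -37.9 kcal/mol, is higher than that on the acetoxymethyl-bearing carbon at terminal nitrogen path, -39.2 kcal/mol.

Last comes a second pair of barriers: the barrier in electronic energy above the separated molecules at B3LYP-D3(BJ)/def2-SVP in the gas phase on the acetoxymethyl-bearing carbon at substituted nitrogen path, 8.0 kcal/mol, and that on the acetoxymethyl-bearing carbon at terminal nitrogen path, 7.8 kcal/mol, are about the same.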